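Student: How high is the barrier when `NC(=O)NOCO` falls apart into `[H]/N=[O+]/[CH2-]` and `NC(=O)O`, and what does the transition state look like?

Tutor: Let us begin with what a forecaster had in hand before any number existed. It saw the drawn structures, the list of bonds that change, and the method to be used. It saw no energy, no distance and no bond order. The labelled reaction is `N[C:9](=O)[NH:8][O:2][CH2:3][OH:5]>>[H]/[N:8]=[O+:2]/[CH2-:3].N[C:9](=O)[OH:5]`. The hydroxyl oxygen O5 sits on the methylene carbon C3 in the reactant and on the carbonyl carbon C9 in the product. So C9-O5 forms, C3-O5 breaks and N8-C9 breaks, all in the same step.

The forecaster reasoned that C9 would be a reluctant target, since its two neighbouring nitrogen atoms should feed electron density into it. It thought that a neutral hydroxyl group keeping its proton would be a weak attacker. The forecaster judged that the small fragment left over, with opposite formal charges and nothing to steady the carbanion, should be costly to make. From such a costly product it expected a transition state close to the products. It expected the new bond to C9 to be close to a normal single bond in length, and it expected the bond from C3 to O5 to be past the midpoint of its cleavage. The forecaster concluded that the barrier should pay for the product's instability and something on top.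

Now to the calculation, starting with geometry. The optimised saddle point has a single imaginary frequency of 298i cm-1. Look at the new bond: the structure shows C9-O5 at 1.51 Å at the transition state, on its way to C9-O5 at 1.37 Å at the product end of the path. On that distance, the blind forecast of 1.65 Å for C9-O5 at the transition state was 0.14 Å too long, which counts as a hit. The bond that O5 leaves begins with C3-O5 at 1.39 Å at the reactant end of the path, and at the saddle point we find C3-O5 at 2.20 Å at the transition state. The forecast of 2.00 Å for C3-O5 was 0.20 Å too short. The third bond goes from N8-C9 at 1.40 Å at the reactant end of the path to N8-C9 at 1.61 Å at the transition state.

How far has each bond come? A word on definitions: bond orders are Wiberg bond orders in the IAO basis and charges are IAO charges, at B3LYP-D3(BJ)/def2-SVP. By that count, C9-O5 has made 75% of its change in bond order at the transition state, and C3-O5 has made 78% of its change in bond order. For the nitrogen-carbon bond, N8-C9 has made 32% of its change in bond order. Over all of them, the three forming and breaking bonds have made 62% of their change in bond order on average. As to where the saddle point lies on the path, the blind forecast that the transition state would be late holds: the transition state is late.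

That leaves the energies, and a convention comes with them: unless something else is named, an energy here is an electronic energy at M06-2X/def2-TZVP on geometries from B3LYP-D3(BJ)/def2-SVP in the gas phase, and a barrier is counted from the minimum at the reactant end of the path. The two ends of the path are separated by a reaction energy of 52.3 kcal/mol in electronic energy between the minima at the two ends of the path at M06-2X/def2-TZVP//B3LYP-D3(BJ)/def2-SVP in the gas phase. For the climb itself, the barrier in electronic energy above the minimum at the reactant end of the path in the gas phase, always with the saddle point and the minima on both sides as optimised at B3LYP-D3(BJ)/def2-SVP, comes to 76.0 kcal/mol at B3LYP-D3(BJ)/def2-SVP, 76.5 kcal/mol at ωB97M-V/def2-TZVP and 79.3 kcal/mol at M06-2X/def2-TZVP. Regarding that height, the blind forecast of 60.0 kcal/mol for the barrier in electronic energy above the minimum at the reactant end of the path at M06-2X/def2-TZVP//B3LYP-D3(BJ)/def2-SVP in the gas phase was 19.3 kcal/mol too low.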